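`CC(C)C[C-:6]([CH:4]=[CH2:3])[N+:1](C)=[CH2:7]>>CC(C)C[C:6]1=[CH:4][CH2:3][CH2:7][N:1]1C`

`C[Si](C)(C)[C-:6]([CH:4]=[CH2:3])[N+:1](C)=[CH2:7]>>C[Si](C)(C)[C:6]1=[CH:4][CH2:3][CH2:7][N:1]1C`

The two reactions shown share their class: either one, taken from left to right as drawn, is a 1,5-electrocyclisation of a C-vinyl azomethine ylide.

The single change between the two structures is the group on C6: an isobutyl group in the isobutyl member, and in the trimethylsilyl member a trimethylsilyl group bound to C6 through its silicon atom. On the left-hand side of each reaction stands an open-chain azomethine ylide. C6 carries a formal negative charge and N1 a formal positive charge, N1 is double-bonded to the methylene carbon C7, and C6 bears a vinyl unit whose double bond joins C4 and C3. On the right-hand side stands a neutral five-membered ring of N1, C6, C4, C3 and C7. The right-hand side has one bond that the left-hand side lacks: C7-C3, a new bond that closes the ring. The double bonds N1-C7 and C4-C3 are gone, and each drops to a single bond. C6-C4 rises to a double bond. On both sides of both reactions the varied group sits directly on C6, an atom whose bond to C4 changes. C6 is neither end of the new bond: C4 lies between it and C3, and N1 lies between it and C7.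

For both members the reaction energy is taken between the reactant and the product, each at its lowest located minimum, right-hand side less left-hand side; the structures of reactants and products were optimised once, in the gas phase, and both media use them; lower means more negative or less positive, and a lower member is named only where the two differ by more than 1.0 kcal/mol; only the medium changes; the reaction energies stay electronic and at B3LYP-D3(BJ)/def2-SVP. The isobutyl member has a reaction energy of -39.2 kcal/mol in the gas phase, the trimethylsilyl member one of -41.0 kcal/mol; the two differ by 1.8 kcal/mol, with the trimethylsilyl member the lower. In a conductor-like polarizable continuum model of toluene, -38.1 kcal/mol is computed as the reaction energy of the isobutyl member, -39.7 kcal/mol as that of the trimethylsilyl member; the difference comes to 1.6 kcal/mol, and the lower value belongs to the trimethylsilyl member. Run the trimethylsilyl member's reaction forwards and the isobutyl member's backwards, on paper: the energy of that exchange is the trimethylsilyl member's reaction energy less the isobutyl member's. The step from the gas phase to the conductor-like model of toluene changes the reaction energy of the isobutyl member by +1.1 kcal/mol and that of the trimethylsilyl member by +1.3 kcal/mol; the difference reads -1.8 kcal/mol in the gas phase and -1.6 kcal/mol in the conductor-like model of toluene and so changes by 0.2 kcal/mol. The count for this class covers 122 pairs built from 78 reactions: the median sizes are 0.9 kcal/mol for the shift of a reaction energy and 0.4 kcal/mol for the change of a difference; in eight pairs out of ten the change stays at 0.7 kcal/mol or less; of 107 pairs with a lower member in the gas phase, that member is still the lower in the conductor-like model of toluene in 100, the other one in none, and the call is too close in 7; this pair is part of that count. On a further pair from this class, estimate the difference in the conductor-like model of toluene by the one in the gas phase; eight times out of ten the two lie within 0.7 kcal/mol; in 100 of the 107 ranked pairs the lower member stays the same; one reaction energy alone shifts by 0.9 kcal/mol in the median, at least double the 0.4 kcal/mol of a difference; agreement between the two settings is counted; the accuracy of the continuum model is a separate matter. In this pair the difference changes by 0.2 kcal/mol, within the rule's 0.7 kcal/mol; in the gas phase as in the conductor-like model of toluene, the lower reaction energy belongs to the trimethylsilyl member.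

How often such an estimate holds was counted on some computed cases of the class; for further cases it may hold less often.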